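Notes to self, working up from the structures. Start at the reactant end of the path, where every bond is still as drawn in the amide `C[N:3]([SiH3:8])[C:1](C(F)F)=[O:5]`. The other end of the path is the silyl imidate `C/[N:3]=[C:1](\C(F)F)[O:5][SiH3:8]`, and this one step connects the two. As drawn, from left to right, this step is a 1,3-shift of a silyl group from nitrogen to oxygen.

Now the atoms, one at a time. In the reactant, N3 has three neighbours: a methyl group, the silyl group through Si8, and the carbonyl carbon C1. C1 also has three neighbours: N3, O5 through a double bond, and a difluoromethyl group. The carbon of that difluoromethyl group has two fluorines and one hydrogen. O5 is terminal and bonded to C1 alone. Si8 has three hydrogens, and N3 is its one other neighbour. Neither end of the path carries a formal charge.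

Next, the bonds that must change. Si8-O5 forms, a new bond. Si8-N3 breaks. That is one bond made and one bond broken, and both belong to Si8, so the silyl group stays intact and simply changes its point of attachment. The chain between the two attachment points also changes in the drawing. N3-C1 rises to a double bond. C1-O5 drops to a single bond. N3, C1 and O5 stay linked in that order at both ends of the path, and the silyl group moves from one end of this three-atom chain to the other.

Then the product, atom by atom. N3 is bonded to the methyl group and to C1, and silicon is gone from it. C1 keeps the same three neighbours it had in the reactant: N3, O5 and the difluoromethyl group. O5 now has two neighbours, C1 and Si8. The methyl group on N3 and the difluoromethyl group on C1 look the same at both ends of the path, and neither takes part in any drawn bond change. No hydrogen moves in this step.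

At B3LYP-D3(BJ)/def2-SVP in the gas phase: electronic energies, counted from the minimum at the reactant end of the path; a bond's progress is the share made of its change in Wiberg bond order between the path's two ends. 16.5 kcal/mol up to the saddle point, +6.2 kcal/mol from end to end of the path. The saddle point in numbers: Si8-O5 1.95 Å (bond order 0.44) and Si8-N3 2.04 Å (bond order 0.45). There the two forming and breaking bonds have come 53% of their way on the mean; in its class, 162 steps computed alike, the median is 52% and eight of ten lie between 48% and 54%: this step lies at the upper edge of that span, within a point of its end. Halved at the median of their reaction energies, +4.6 kcal/mol, these steps show a median of 50% at the saddle points of the less uphill half and of 53% in the other half: 3 points apart, the less uphill half the less far along, but step by step the tie is weak (a correlation of +0.47 between reaction energy and progress; under +0.50): in this class the two halves do not part clearly; this step is of the more uphill half. Three classes, computed alike and ordered by their median reaction energies, each with that median and, behind it, the median of how far the bonds have come at its saddle points: a 1,5-electrocyclisation of a C-vinyl azomethine ylide, 104 steps: -41.0 kcal/mol, 31%; a 1,3-dipolar cycloaddition of a sulfine (a thiocarbonyl oxide) to an alkene, 511 steps: -32.1 kcal/mol, 37%; this step's class, 162 steps: +4.6 kcal/mol, 52%. Within 4 points of the median of this step's class: there lie eight of ten or more of its steps, and so much a next step of the class has to allow for. At the more reliable ωB97M-V/def2-TZVP the median reaction energy for the 1,3-dipolar cycloaddition of a sulfine to an alkene would be about -28 kcal/mol in place of -32.1 kcal/mol.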